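The forecaster could see the drawing and the list of bonds that change, and every energy and every distance stayed hidden from it. The step as drawn is `C[C:7](C)([N:8]=O)[CH3:1]>>C[CH:7](C)[CH2:1][N:8]=O`. On the left, C7 is a quaternary carbon bearing the nitroso nitrogen N8, two methyl groups and C1, a third methyl carbon that holds H1. On the right, N8 sits on C1 and the former H1 sits on C7. Two bonds form and two break: C7-H1 and C1-N8 form, while C1-H1 and C7-N8 break. The carbon-carbon bond between C1 and C7 stays in place.

The forecaster pictured H1 and N8 trading places across that carbon-carbon bond, each bridging the two carbons at once. It expected the small hydrogen to bridge easily and the nitroso nitrogen to be far less comfortable there. The forecaster judged that the two methyl groups on C7 and the nitrogen-oxygen π system would soften this cost without removing it. The forecaster inferred a figure for the barrier from that cost. The forecaster mistook the tertiary carbon-hydrogen bond of the product for the stronger one, though it is weaker than the primary one it replaces, and reasoned that this supposed gain would be offset by the loss of the more substituted carbon-nitrogen arrangement, and that the transition state should lie near the middle of the path. It expected H1 to stand roughly equidistant between the two carbons at that point, with C1-H1 stretched and C1-N8 still long.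

For the energies, the level is ωB97M-V/def2-TZVP//B3LYP-D3(BJ)/def2-SVP in the gas phase and the energies are given in electronic energy, unless something else is named; a barrier is counted from the minimum at the reactant end of the path. Keeping the structures of the saddle point and of the minima on both sides as B3LYP-D3(BJ)/def2-SVP gave them, the barrier in electronic energy above the minimum at the reactant end of the path in the gas phase is 85.4 kcal/mol at B3LYP-D3(BJ)/def2-SVP, 92.8 kcal/mol at M06-2X/def2-TZVP and 92.8 kcal/mol at ωB97M-V/def2-TZVP. The blind forecast of 72.0 kcal/mol for the barrier in electronic energy above the minimum at the reactant end of the path at ωB97M-V/def2-TZVP//B3LYP-D3(BJ)/def2-SVP in the gas phase was 20.8 kcal/mol too low. The step as drawn comes with a 5.2 kcal/mol reaction energy in electronic energy between the minima at the two ends of the path at ωB97M-V/def2-TZVP//B3LYP-D3(BJ)/def2-SVP in the gas phase.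

Now to the atoms at the saddle point, beginning at C1. The C1-H1 bond starts from a C1-H1 distance of 1.10 Å at the reactant end of the path and stands at a C1-H1 distance of 1.33 Å at the transition state. The forecast of 1.35 Å for C1-H1 was 0.02 Å too long, which counts as a hit. Staying with C1, the product end of the path has a C1-N8 distance of 1.48 Å at the product end of the path, and the saddle point has a C1-N8 distance of 1.97 Å at the transition state. The forecast of 1.95 Å for C1-N8 was 0.02 Å too short, which counts as a hit.

The reacting atoms form a ring of four atoms at the saddle point. Around C7, the path starts from a C7-N8 distance of 1.52 Å at the reactant end of the path and passes through a C7-N8 distance of 2.05 Å at the transition state. The hydrogen on its new carbon settles at a C7-H1 distance of 1.10 Å at the product end of the path, coming from a C7-H1 distance of 1.32 Å at the transition state.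

How far has each bond come? The charges are IAO charges and the bond orders are of Wiberg's kind, in the IAO basis, at B3LYP-D3(BJ)/def2-SVP. The bond order of C1-N8 at the transition state, 0.50, is larger than that of C7-H1, 0.41, and the bond order of C1-H1 at the transition state, 0.42, and that of C7-N8, 0.42, are about the same. C7-H1 has covered 44% of the way to its product bond order at the transition state, and C1-N8 has covered 50% of the way to its product bond order. C1-H1 has covered 57% of the way to its product bond order, and C7-N8 has covered 55% of the way to its product bond order. C1-H1 and C7-N8 are about equally far along at the transition state. On average the four forming and breaking bonds stand at 51% of their change in bond order at the transition state. The four changes run with a synchronicity of 0.94 at the transition state. Along the path the bonds change in one stage. The blind forecast that the transition state would be central holds: the saddle point is central.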